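At the reactant end of the path, before any bond has started to change, there are two separate molecules, and the step as drawn runs `C/[N+:9]([O-:7])=[CH:5]/c1ccccc1F.C[C:2]#[C:8]CO>>C[N:9]1[O:7][C:2](C)=[C:8](CO)[C@H:5]1c1ccccc1F`.

As drawn, from left to right, this step is a 1,3-dipolar cycloaddition of a nitrone to an alkyne.

In the nitrone, C5 carries one hydrogen and a benzene ring with a fluorine atom next to the point of attachment, and C5 is double-bonded to N9. N9 bears a methyl group and O7, with a formal positive charge on N9 and a formal negative charge on O7. In the alkyne, C2 and C8 are joined by a triple bond; C2 bears a methyl group and C8 bears a hydroxymethyl group.

Two bonds must form: C5-C8 and O7-C2. They tie the ends of the three-atom chain C5, N9, O7 to the two alkyne carbons. The product as drawn holds a five-membered ring. In that product, O7 is bonded to N9 and C2, and C5 is bonded to N9 and C8. C5-N9 drops to a single bond, C8-C2 is drawn as a double bond, and the formal charges on N9 and O7 are gone. The fluorophenyl ring stays on C5, the methyl groups stay on N9 and C2, and the hydroxymethyl group stays on C8.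

Two conventions apply from here on. Unless the sentence names something else, read every energy as electronic energy at B3LYP-D3(BJ)/def2-SVP in the gas phase and every barrier as measured from the complex of the two partners. Bond orders are Wiberg bond orders in the IAO basis. The path runs in one stage.

What do C5-C8 and O7-C2 measure on the climb to the transition state, and how high is the path there? Once 26% of the stretch of the path in which the bonds change lies behind, the electronic energy at B3LYP-D3(BJ)/def2-SVP in the gas phase has come to 16.1 kcal/mol above the complex of the two partners; C5-C8 measures 2.41 Å (bond order 0.15), O7-C2 measures 2.27 Å (0.16).

Now the top of the path. Where does the transition state lie? The transition state is reached at 42% of the stretch of the path in which the bonds change.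

How high does it stand? The calculation finds an 18.8 kcal/mol barrier at B3LYP-D3(BJ)/def2-SVP in the gas phase, in electronic energy, above the complex of the two partners. Beside it stands a 20.5 kcal/mol barrier at ωB97M-V/def2-TZVP//B3LYP-D3(BJ)/def2-SVP in the gas phase, in electronic energy, above the complex of the two partners.

How much of the change in C5-C8 and O7-C2 has been made at the transition state? The two forming bonds have made 32% of their change in bond order at the transition state, on average: by that measure (under 40% early, over 60% late) it is early; where it lies on the way, in per cent of the stretch, is another measure.

On the product side of the transition state, what do C5-C8 and O7-C2 measure, and where does the energy stand? Once 96% of the stretch of the path in which the bonds change lies behind, the electronic energy at B3LYP-D3(BJ)/def2-SVP in the gas phase has come to 22.0 kcal/mol below the complex of the two partners; C5-C8 measures 1.60 Å (bond order 0.92), O7-C2 measures 1.45 Å (0.96).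

At 96% of that stretch the path is not yet at its end: the energy there lies 14.9 kcal/mol above the minimum at the product end of the path. The step as a whole has a -36.9 kcal/mol reaction energy at B3LYP-D3(BJ)/def2-SVP in the gas phase, in electronic energy, between the minima at the two ends of the path.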